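In `Clc1ccccc1/[CH:7]=[CH:5]/[CH2:4][SiH3:2]>>Clc1ccccc1[C@@H:7]([SiH3:2])[CH:5]=[CH2:4]`, the bond Si2-C7 has to be made and the bond Si2-C4 has to be broken. The step drawn here, read from left to right, is a 1,3-silyl shift of an allylsilane.

What do you have on the left? An open chain of three carbons, C4, C5 and C7, with a benzene ring at one end and a silyl group at the other. C4 is a methylene carbon, and it holds Si2, the silicon of that silyl group, which carries three hydrogens. C5 and C7 each bear one hydrogen and share the double bond, drawn trans, with C4 on one side and the ring on the other. C7 is joined directly to the ring. Where is the chlorine? It sits on the ring carbon next to the one that bears C7, and it takes no part in any bond that changes. The molecule carries no formal charge and has no ring beyond the benzene ring.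

Now walk along the chain. Silicon has to leave C4 and reach C7, the other end of the three-carbon unit, while C5, in the middle, bonds to silicon at no point. The double bond changes place in the same step: C4-C5 rises to a double bond and C5-C7 drops to a single bond.

What is new on the right? C7 now bears silicon, hydrogen, the chlorinated ring and C5, four different groups, so it is a stereocentre, drawn with one definite configuration. C4 is now a terminal methylene carbon, and silicon keeps its three hydrogens.

Gas phase, electronic energies, barriers from the reactant at its lowest located minimum; the geometries come from B3LYP-D3(BJ)/def2-SVP. 47.4 kcal/mol at B3LYP-D3(BJ)/def2-SVP, 46.9 kcal/mol at ωB97M-V/def2-TZVP: this step's barrier moves by -0.5 kcal/mol between the two. Its class, 138 steps computed alike, has a median of -1.5 kcal/mol for that change, with eight of ten from -2.7 kcal/mol to 0.0 kcal/mol: this step lies inside that span. What to allow for on a next step of this class computed alike: 1.5 kcal/mol around the barrier at B3LYP-D3(BJ)/def2-SVP with the class's median added, as in eight of ten or more of these steps. This step's own sum, 45.9 kcal/mol, misses its barrier at ωB97M-V/def2-TZVP by 1.0 kcal/mol: within the allowance; with nothing added the two barriers lie 0.5 kcal/mol apart; this step is one of the 138 steps counted.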